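I begin with what the forecaster had in front of it. It could see the structures and the bonds that change. It could see the level and the medium. It could see no number of the calculation. I take the same drawing: `CC(=O)/[CH:1]=[N+:8](\C)[CH2-:3].CC(=O)[C:4](C)=[CH2:5]>>CC(=O)[C@H:1]1[N:8](C)[CH2:3][CH2:5][C@:4]1(C)C(C)=O`.

As drawn, from left to right, this step is a 1,3-dipolar cycloaddition of an azomethine ylide to an alkene.

Partner A is `[CH2-:3]/[N+:8](C)=[CH:1]/C(C)=O`, which bears C1, C3 and N8, and partner B is `[CH2:5]=[C:4](C)C(C)=O`, which bears C4 and C5.

I read the atoms one at a time. C1 carries an acetyl group. N8 carries a methyl group and stands between C1 and C3. C3 is a bare methylene end. C5 is a terminal methylene. C4 carries a methyl group and an acetyl group. Two bonds form: C1-C4 and C3-C5. C4-C5 drops to a single bond, and so does C1-N8. The product is drawn with a five-membered ring. I fix those facts and move on to the forecast.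

The forecaster reasoned that the acetyl group would stabilize the C1 end. It reasoned that C3 would be the strongly nucleophilic end. It judged that C5 would be the electrophilic end of partner B. It thought C4 would be the less electrophilic centre. The forecaster concluded that C3 would reach C5 well ahead of C1 reaching C4. That should leave C3-C5 clearly shorter than C1-C4 at the transition state.

The forecaster thought partner A would be reactive and partner B activated. It reasoned that the acetyl on C1 would temper the nucleophilicity. It reasoned that the methyl on C4 would add some cost. The forecaster guessed a value for the barrier from that balance. The forecaster pictured one bond partly formed and the other hardly begun. The transition state should then sit early on the path.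

Now I leave the drawing and turn to the calculation. Here the level is M06-2X/def2-TZVP//B3LYP-D3(BJ)/def2-SVP in the gas phase, energies are told in electronic energy and a barrier is measured from the complex of the two partners, save where something else is named.

I want the end of the path settled next. The step has a reaction energy that comes to -36.4 kcal/mol in electronic energy between the minima at the two ends of the path at M06-2X/def2-TZVP//B3LYP-D3(BJ)/def2-SVP in the gas phase.

What does it cost to bring each partner into shape? The electronic distortion energy of partner A at B3LYP-D3(BJ)/def2-SVP in the gas phase, 6.4 kcal/mol, and that of partner B, 6.7 kcal/mol, are about the same.

Against that cost stands an electronic interaction energy of -20.3 kcal/mol between the two distorted partners at the transition state at B3LYP-D3(BJ)/def2-SVP in the gas phase.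

Now the height of the pass itself. The calculation puts the step at a barrier of 7.0 kcal/mol in electronic energy above the complex of the two partners at M06-2X/def2-TZVP//B3LYP-D3(BJ)/def2-SVP in the gas phase. The blind forecast of 9.0 kcal/mol for the barrier in electronic energy above the complex of the two partners at M06-2X/def2-TZVP//B3LYP-D3(BJ)/def2-SVP in the gas phase came out 2.0 kcal/mol too high, which counts as a hit.

I go to the geometry of the saddle point, one contact at a time. The optimised structure has C3-C5 at 2.21 Å at the transition state. The forecast of 2.15 Å for C3-C5 came out 0.06 Å too short, which counts as a hit. The second contact stands at C1-C4 at 2.79 Å. The forecast of 2.65 Å for C1-C4 came out 0.14 Å too short, which counts as a hit.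

For scale, I look at the finished ring, with C1-C4 at 1.59 Å at the product end of the path and C3-C5 at 1.55 Å.

What moves at the saddle point? It has a single imaginary frequency of 284i cm-1. I read the motion next. Of the stretching of the two forming bonds in the imaginary mode, C3-C5 makes up 88%.

Lengths are one measure, and I want a second. By bond order is meant the Wiberg bond order in the IAO basis, by charge the IAO charge, at B3LYP-D3(BJ)/def2-SVP.

The new contacts carry a bond order of 0.34 for C3-C5 at the transition state and a bond order of 0.12 for C1-C4. Two bonds already present carry a bond order of 1.54 for C4-C5 and a bond order of 1.36 for C3-N8.

I check the electrons as well. Partner A has given up 0.15 e of charge at the transition state, and partner B has taken up 0.15 e of charge at the transition state.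

Now the timing of the two contacts. Along the path C1-C4 lags behind C3-C5. I also note a synchronicity of 0.55 at the transition state. Along the path the bonds change in one stage.

I count the progress of each contact. C3-C5 has made 34% of its change in bond order at the transition state. C1-C4 has made 13% of its change in bond order. The two forming bonds have made 23% of their change in bond order on average.

Where on the path does this saddle point stand? The blind forecast that the transition state would be early holds: this is an early transition state.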